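The groups on and next to the reacting atoms can be read from the reaction as drawn: `O=C[C:6]#[N+:3][S-:7].COC(=O)[C:9]#[C:5]c1ccccc1>>COC(=O)[c:9]1[s:7][n:3][c:6](C=O)[c:5]1-c1ccccc1`. The step drawn here, read from left to right, is a 1,3-dipolar cycloaddition of a nitrile sulfide to an alkyne. In the nitrile sulfide, the reacting carbon C6 carries a formyl group and is joined by a triple bond to N3. N3 bears a formal positive charge and is bonded to S7, which bears a formal negative charge and has no other substituent. In the alkyne, C9 carries a methyl ester group through the carbonyl carbon of the ester, and C5 carries a phenyl group. C5 and C9 are joined by a triple bond, and neither of them bears a hydrogen. Two bonds form in this step. C6-C5 joins the formyl-bearing carbon to the phenyl-bearing carbon, and S7-C9 joins the sulfur to the ester-bearing carbon. These new bonds close a five-membered ring of C9, S7, N3, C6 and C5, an isothiazole. The triple bonds of the two reactants are absent from the product, where C6-N3 and C5-C9 are drawn as ring bonds. The product carries no formal charge on N3 or S7. The structures are the gas-phase ones throughout, and a solvent model is laid on them in single-point calculations; barriers are heights above the separated molecules; barriers are told in electronic energy, at B3LYP-D3(BJ)/def2-SVP. From the gas phase to a conductor-like polarizable continuum model of toluene this step's barrier goes from 5.9 kcal/mol to 7.2 kcal/mol; the shift with the change of medium is +1.3 kcal/mol. In the class as counted, 413 steps, the barrier shifts by a median of +1.3 kcal/mol, in eight of ten steps by +1.0 kcal/mol to +2.0 kcal/mol; this step, itself counted, lies within that span. As for a further step of this class, to get the barrier in the conductor-like model of toluene, add 1.3 kcal/mol to the one in the gas phase; the margin on that is 0.7 kcal/mol, the farthest that the span runs from its median; the margin speaks of the shift alone and leaves open whether the continuum model is right; at 0.7 kcal/mol the margin is over half of the median's 1.3 kcal/mol: the rule says which way the barrier shifts rather than how far. Put to this step, the rule gives 5.9 kcal/mol plus 1.3 kcal/mol, or 7.2 kcal/mol: to the tenth the barrier computed in the conductor-like model of toluene; the barrier in the gas phase, left as it is, lies 1.3 kcal/mol from the value computed in the conductor-like model of toluene.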